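`[CH2:6]=[N+:2]=[N-:1].COC(=O)CN1C(=O)[CH:4]=[CH:8]C1=O`

In each maleimide partner, C4 and C8 carry one hydrogen and one carbonyl carbon apiece, and both carbonyl carbons are bonded to the imide nitrogen, which bears the group that varies. The reaction, written for the first member, is `[CH2:6]=[N+:2]=[N-:1].COC(=O)CN1C(=O)[CH:4]=[CH:8]C1=O>>COC(=O)CN1C(=O)[C@@H:4]2[CH2:6][N:2]=[N:1][C@@H:8]2C1=O`. The partner `[CH2:6]=[N+:2]=[N-:1]` is the same throughout, and its methylene carbon C6 and terminal nitrogen N1 add across C4 and C8. C6-C4 and N1-C8 form in the same step. C6-N2 drops to a single bond, and C4-C8 drops to a single bond. At the transition state the reacting atoms form a ring of five atoms. The variation touches neither C4 nor C8 and stands on the imide nitrogen alone. The (methoxycarbonyl)methyl group of `COC(=O)CN1C(=O)C=CC1=O` and the allyl group of `C=CCN1C(=O)C=CC1=O` reach that nitrogen through a methylene carbon, the first with an ester behind it and the second with a carbon-carbon double bond. The isopropyl group of `CC(C)N1C(=O)C=CC1=O` and the cyclopropyl group of `O=C1C=CC(=O)N1C1CC1` reach it through a carbon that bears two further carbons, and in the cyclopropyl group these close a three-membered ring.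

The forecaster reasoned that an electron-rich dipole would respond to how low the empty orbital of the imide lay. The forecaster expected that pulling density out of the imide would speed the addition, and that pushing density in would slow it. The forecaster judged that the ester would reduce donation from the nitrogen lone pair and make the alkene more electron-poor, and that this member would have the lowest barrier. The allyl group should withdraw very weakly, and the forecaster expected that it would come next. The forecaster thought that the cyclopropyl group would withdraw slightly and also donate through its bent bonds, and that it would stand close to a simple alkyl in third place. The forecaster reasoned that the isopropyl group would push density through the nitrogen into the alkene, and that its barrier would be the highest.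

To put numbers on the addition, unless something else is named, an energy here is an electronic energy at ωB97M-V/def2-TZVP on geometries from B3LYP-D3(BJ)/def2-SVP in the gas phase, and a barrier is counted from the separated molecules. The blind forecast that the barriers would rise in the order the (methoxycarbonyl)methyl member, the allyl member, the cyclopropyl member and the isopropyl member holds as far as the calculation tells them apart: in rising order of the barrier in electronic energy above the separated molecules at ωB97M-V/def2-TZVP//B3LYP-D3(BJ)/def2-SVP in the gas phase: the (methoxycarbonyl)methyl member, 4.5 kcal/mol; the allyl member, 7.7 kcal/mol, and the cyclopropyl member, 8.0 kcal/mol, and the isopropyl member, 8.1 kcal/mol, about the same. The spread comes to a range of 3.6 kcal/mol between the lowest and the highest value of the barrier in electronic energy above the separated molecules at ωB97M-V/def2-TZVP//B3LYP-D3(BJ)/def2-SVP in the gas phase in the series.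

Does the reaction energy differ from member to member? The calculation places the members, in rising order of the reaction energy in electronic energy between the separate, relaxed molecules of the two sides at ωB97M-V/def2-TZVP//B3LYP-D3(BJ)/def2-SVP in the gas phase: the (methoxycarbonyl)methyl member, -40.3 kcal/mol, and the allyl member, -40.3 kcal/mol, and the cyclopropyl member, -40.3 kcal/mol, and the isopropyl member, -40.3 kcal/mol, about the same.

Which distances separate the reacting atoms at the saddle point? The optimised structures have 2.15 Å for C6-C4 and 2.37 Å for N1-C8 at the transition state of the (methoxycarbonyl)methyl member, and 2.17 Å for C6-C4 and 2.39 Å for N1-C8 at the transition state of the allyl member. The remaining pair of structures has 2.17 Å for C6-C4 and 2.40 Å for N1-C8 at the transition state of the cyclopropyl member, and 2.17 Å for C6-C4 and 2.40 Å for N1-C8 at the transition state of the isopropyl member.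

Bond orders and charges come next, and the charges are IAO charges and the bond orders are of Wiberg's kind, in the IAO basis, at B3LYP-D3(BJ)/def2-SVP. How far have the new bonds come at the saddle point? C6-C4 stands at 39% of its change in bond order at the transition state of the (methoxycarbonyl)methyl member, while N1-C8 stands at 25% of its change in bond order. C6-C4 stands at 38% of its change in bond order at the transition state of the allyl member, and N1-C8 stands at 25% of its change in bond order. Then C6-C4 stands at 37% of its change in bond order at the transition state of the cyclopropyl member, and N1-C8 stands at 25% of its change in bond order. The last pair of values is this: C6-C4 stands at 38% of its change in bond order at the transition state of the isopropyl member, and N1-C8 stands at 25% of its change in bond order. For the position on the path, the transition state is early in all four members.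

The methylene carbon of the dipole offers one charge to compare, with C6 with a charge of -0.25 e at the transition state of the (methoxycarbonyl)methyl member, beside C6 with a charge of -0.26 e at the transition state of the isopropyl member. At the imide carbon that meets the terminal nitrogen, the calculation has C8 with a charge of -0.24 e at the transition state of the (methoxycarbonyl)methyl member, beside C8 with a charge of -0.24 e at the transition state of the isopropyl member.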